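Which bonds have to be made here, and which have to change their order? You can read them off the labels: `C[Si](C)(C)[CH:5]=[N+:6]=[N-:7].C/[CH:1]=[CH:2]/C=O>>C[Si](C)(C)[C@H:5]1[N:6]=[N:7][C@@H:2](C=O)[C@@H:1]1C`. The step drawn here, read from left to right, is a 1,3-dipolar cycloaddition of a diazo compound to an alkene.

Two new bonds have to be made, C5-C1 and N7-C2. Nothing is drawn as breaking outright: C5-N6 drops to a single bond, and C1-C2 drops to a single bond. You can count every atom of both partners again on the right, because nothing leaves.

What is the molecule on the left? It is trimethylsilyldiazomethane. Its carbon C5 bears one hydrogen and the trimethylsilyl group, and it is drawn double-bonded to N6, which is in turn drawn double-bonded to the end atom N7. N6 carries a formal plus charge and N7 a formal minus charge.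

And its partner? It is crotonaldehyde, with a trans double bond between C1 and C2. C1 bears a hydrogen and the methyl group; C2 bears a hydrogen and the formyl group.

Which end meets which? The silyl-bearing carbon C5 meets C1, the carbon with the methyl group, and the end nitrogen N7 meets C2, the carbon with the formyl group. The link between N6 and N7 is drawn double on both sides of the arrow.

What do you have on the right? You have a neutral five-membered ring with its two nitrogens side by side, and C5, C1 and C2 are each drawn as stereocentres.

Counted from the separated molecules: electronic energies, gas phase, geometries from B3LYP-D3(BJ)/def2-SVP throughout. 5.6 kcal/mol at B3LYP-D3(BJ)/def2-SVP, 10.4 kcal/mol at B3LYP-D3(BJ)/def2-TZVP: this step's barrier moves by +4.8 kcal/mol between the two. That move has a median of +2.9 kcal/mol in its class (633 steps computed alike) and runs from +2.1 kcal/mol to +4.3 kcal/mol in eight of ten: this step lies over the upper end of that span. In eight of ten or more of these steps the class's median, added to the barrier at B3LYP-D3(BJ)/def2-SVP, gave the barrier at B3LYP-D3(BJ)/def2-TZVP to within 1.4 kcal/mol: on a next step of the class computed alike allow for that much. Held against this step: the sum, 8.5 kcal/mol, lies 1.9 kcal/mol from the barrier at B3LYP-D3(BJ)/def2-TZVP, 10.4 kcal/mol: outside the allowance.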